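`COC(=O)[C:4]1=[C:7](F)[C@H:1]2O[C@@H:6]1[CH:2]=[CH:8]2`

A: Start with C4 and C7: the ester group sits on C4, fluorine sits on C7, and the two carbons share a double bond. The step runs `COC(=O)[C:4]1=[C:7](F)[C@H:1]2O[C@@H:6]1[CH:2]=[CH:8]2>>COC(=O)[C:4]#[C:7]F.o1[cH:1][cH:8][cH:2][cH:6]1`.

B: What stands next to those two carbons?

A: C7 is bonded to C1, and C4 is bonded to C6. C1 and C6 each carry one hydrogen and are the bridgehead carbons, joined through the oxygen. C1 is also bonded to C8, C6 is also bonded to C2, and C2 and C8 share the other double bond of the bicycle.

B: What rings does that make?

A: Six carbons make a six-membered ring, and the oxygen bridge across it closes two five-membered rings.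

B: Which bonds have to go to reach the products?

A: Two bonds break, C1-C7 and C6-C4. That cuts C4 and C7 loose as one fragment, with the ester group and fluorine still in place, and C4-C7 rises to a triple bond. The fragment is the alkyne `COC(=O)C#CF`.

B: Does the oxygen leave with that fragment?

A: The oxygen stays bonded to C1 and C6. C1, C8, C2 and C6 remain a chain of four carbons closed through that oxygen, which is a five-membered ring: furan, `[cH:2]1[cH:8][cH:1]o[cH:6]1`. C1-C8 and C2-C6 gain double-bond character, and C8-C2 drops to a single bond.

B: Then the four furan carbons carry hydrogens alone?

A: Yes. Read in reverse, the drawn step is a Diels-Alder addition of furan to that alkyne, so this is a retro-Diels-Alder step.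

B: How high is the pass to those two fragments?

A: No structure was relaxed in a solvent: each number there rests on single points at the gas-phase geometries and is set against the gas phase; energies are electronic, at B3LYP-D3(BJ)/def2-SVP, the barrier counted from the minimum at the reactant end of the path; 0.5 kcal/mol or less counts as about the same.

B: And the figure for this bicycle?

A: The calculation gives this step a barrier of 42.3 kcal/mol in the gas phase.

B: One saddle point links the bicycle to the two fragments.

A: For acetonitrile, the conductor-like model lowers the barrier by 2.6 kcal/mol; SMD lowers it by 2.6 kcal/mol.

B: For toluene, the conductor-like model lowers the barrier by 1.3 kcal/mol; SMD lowers it by 1.0 kcal/mol.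

A: Acetonitrile leaves the barrier 1.3 kcal/mol below where toluene leaves it, both in the conductor-like model.

B: Charges are IAO charges.

A: The labelled atoms are the carbons C1, C2, C4, C6, C7 and C8: C1-C7 and C6-C4 break, C4-C7 rises to a triple bond, C1-C8 and C2-C6 gain double-bond character, and C8-C2 drops to a single bond.

B: Signs aside, the labelled atoms bear about as much charge at the transition state as at the reactant end of the path.

A: Take 100 steps computed alike whose labelled atoms bear about as much charge, signs aside, at the transition state: acetonitrile in the conductor-like model lowers the barrier in 51 of them, leaves it about the same in 33 and raises it in 16; this step is among the 51 with the lower barrier; in SMD acetonitrile lowers this step's barrier. On the same geometries the more reliable ωB97M-V/def2-TZVP gives this step a gas-phase barrier of 50.4 kcal/mol.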